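Study note on one saddle point. Step as drawn: `[CH2:9]=[N+:5]=[N-:7].COC[C:3]#[CH:2]>>COC[C:3]1=[CH:2][N:7]=[N:5][CH2:9]1`. On the left, C9 is a methylene end bonded to N5, and N5 is bonded to the terminal nitrogen N7; N5 carries the formal plus charge and N7 the formal minus. In the other partner, C3 bears the methoxymethyl group and C2 bears a hydrogen, with C3-C2 drawn as a triple bond.

As drawn, from left to right, this step is a 1,3-dipolar cycloaddition of a diazo compound to an alkyne.

On the right, C9-C3 and N7-C2 are new bonds, so a ring of five atoms closes through C3, C2, N7, N5 and C9. C9-N5 drops to a single bond, and C3-C2 is drawn double. At the saddle point the reacting atoms form a ring of five atoms.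

The saddle point and the minima on both sides were optimised at B3LYP-D3(BJ)/def2-SVP, and every other level here is a single point on those geometries. Open questions: how high is the barrier at each level, what is the reaction energy, and how far does each barrier lie from the value at the geometry's own level?

Convention for these notes: what follows is electronic energy at B3LYP-D3(BJ)/def2-SVP in the gas phase, with each barrier counted from the separated molecules, wherever nothing else is named.

Start with the reference, where the calculation finds a barrier of 12.7 kcal/mol at B3LYP-D3(BJ)/def2-SVP in the gas phase, in electronic energy, above the separated molecules. The step comes with a reaction energy of -55.6 kcal/mol at B3LYP-D3(BJ)/def2-SVP in the gas phase, in electronic energy, between the separate, relaxed molecules of the two sides.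

Next in line is B3LYP-D3(BJ)/6-31G(d). This single point yields a barrier of 10.8 kcal/mol at B3LYP-D3(BJ)/6-31G(d)//B3LYP-D3(BJ)/def2-SVP in the gas phase, in electronic energy, above the separated molecules. For the two sides it yields a reaction energy of -59.8 kcal/mol at B3LYP-D3(BJ)/6-31G(d)//B3LYP-D3(BJ)/def2-SVP in the gas phase, in electronic energy, between the separate, relaxed molecules of the two sides. With B3LYP-D3(BJ)/def2-SVP as the reference, B3LYP-D3(BJ)/6-31G(d)//B3LYP-D3(BJ)/def2-SVP gives a barrier, counted from the separated molecules, that is 1.9 kcal/mol lower, in electronic energy in the gas phase.

What does B3LYP/6-31G(d) give for this step? Its single point has a barrier of 15.8 kcal/mol at B3LYP/6-31G(d)//B3LYP-D3(BJ)/def2-SVP in the gas phase, in electronic energy, above the separated molecules. The two sides are separated by a reaction energy of -55.5 kcal/mol at B3LYP/6-31G(d)//B3LYP-D3(BJ)/def2-SVP in the gas phase, in electronic energy, between the separate, relaxed molecules of the two sides. With B3LYP-D3(BJ)/def2-SVP as the reference, B3LYP/6-31G(d)//B3LYP-D3(BJ)/def2-SVP gives a barrier, counted from the separated molecules, that is 3.1 kcal/mol higher, in electronic energy in the gas phase.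

On to PBE0-D3(BJ)/def2-SVP. Here the step shows a barrier of 11.7 kcal/mol at PBE0-D3(BJ)/def2-SVP//B3LYP-D3(BJ)/def2-SVP in the gas phase, in electronic energy, above the separated molecules. Alongside it stands a reaction energy of -64.7 kcal/mol at PBE0-D3(BJ)/def2-SVP//B3LYP-D3(BJ)/def2-SVP in the gas phase, in electronic energy, between the separate, relaxed molecules of the two sides. With B3LYP-D3(BJ)/def2-SVP as the reference, PBE0-D3(BJ)/def2-SVP//B3LYP-D3(BJ)/def2-SVP moves the barrier, counted from the separated molecules, by no more than 1.0 kcal/mol, in electronic energy in the gas phase: the two values count as about the same.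

Now the two triple-zeta single points, beginning with ωB97M-V/def2-TZVP. The saddle point lies at a barrier of 16.0 kcal/mol at ωB97M-V/def2-TZVP//B3LYP-D3(BJ)/def2-SVP in the gas phase, in electronic energy, above the separated molecules. The two sides come with a reaction energy of -57.3 kcal/mol at ωB97M-V/def2-TZVP//B3LYP-D3(BJ)/def2-SVP in the gas phase, in electronic energy, between the separate, relaxed molecules of the two sides. With B3LYP-D3(BJ)/def2-SVP as the reference, ωB97M-V/def2-TZVP//B3LYP-D3(BJ)/def2-SVP gives a barrier, counted from the separated molecules, that is 3.3 kcal/mol higher, in electronic energy in the gas phase.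

And ωB97X-D/def2-TZVP? That single point carries a barrier of 17.7 kcal/mol at ωB97X-D/def2-TZVP//B3LYP-D3(BJ)/def2-SVP in the gas phase, in electronic energy, above the separated molecules. Beside it goes a reaction energy of -56.5 kcal/mol at ωB97X-D/def2-TZVP//B3LYP-D3(BJ)/def2-SVP in the gas phase, in electronic energy, between the separate, relaxed molecules of the two sides. With B3LYP-D3(BJ)/def2-SVP as the reference, ωB97X-D/def2-TZVP//B3LYP-D3(BJ)/def2-SVP gives a barrier, counted from the separated molecules, that is 5.0 kcal/mol higher, in electronic energy in the gas phase.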